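`CC(=O)O[C:6]([CH:1]=[CH2:7])=[CH2:3].c1coc(C[CH:9]=[O:4])c1`

Let us start with what stands on the board. An acetoxy group sits on C6, and C6 also carries the methylene end C3 and the vinyl arm C1-C7. In the other molecule the aldehyde carbon C9 is double-bonded to O4, and it bears a furan ring through one methylene group. We write the step out: `CC(=O)O[C:6]([CH:1]=[CH2:7])=[CH2:3].c1coc(C[CH:9]=[O:4])c1>>CC(=O)O[C:6]1=[CH:1][CH2:7][O:4][C@@H:9](Cc2ccco2)[CH2:3]1`.

The step drawn here, read from left to right, is a hetero-Diels-Alder reaction of a diene with a heterodienophile.

Reading the two sides, C3-C9 forms and C7-O4 forms, two new bonds. C6-C1 rises to a double bond, while C3-C6, C1-C7 and C9-O4 each drop to a single bond. The product ring holds six atoms, one of them oxygen.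

From the structures one would expect the acetoxy oxygen to donate into the diene. The forecaster judged the furylmethyl arm a mere alkyl substituent, so the dienophile would be a simple aliphatic aldehyde. The forecaster expected the acetoxy donation to lower the barrier relative to an unsubstituted diene with a plain aldehyde. The forecaster reasoned that turning a carbon-carbon pi bond and a carbon-oxygen pi bond into two single bonds should release energy. It expected less release than from an all-carbon cycloaddition because the strong carbonyl pi bond would be sacrificed.

The reacting atoms form a ring of six atoms at the transition state, on the endo path. How high is it? We need a convention on the board: the level is ωB97M-V/def2-TZVP//B3LYP-D3(BJ)/def2-SVP in the gas phase, the energies are given in electronic energy and a barrier is counted from the separated molecules, unless something else is named. The calculation gives a barrier that comes to 19.0 kcal/mol in electronic energy above the separated molecules at ωB97M-V/def2-TZVP//B3LYP-D3(BJ)/def2-SVP in the gas phase.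

The blind forecast of 26.0 kcal/mol for the barrier in electronic energy above the separated molecules at ωB97M-V/def2-TZVP//B3LYP-D3(BJ)/def2-SVP in the gas phase proved 7.0 kcal/mol too high.

Now we walk through the kinds of energy. Our next entry is a barrier that comes to 21.0 kcal/mol in electronic energy with zero-point energy above the separated molecules at ωB97M-V/def2-TZVP//B3LYP-D3(BJ)/def2-SVP in the gas phase. Beneath it we write a barrier that comes to 20.0 kcal/mol in enthalpy above the separated molecules at ωB97M-V/def2-TZVP//B3LYP-D3(BJ)/def2-SVP in the gas phase.

The free energy of activation is the difference in free energy between the transition state and the starting point, and it is the quantity that enters a rate expression. For this step we have a barrier that comes to 36.1 kcal/mol in free energy (harmonic, 1 atm) above the separated molecules at ωB97M-V/def2-TZVP//B3LYP-D3(BJ)/def2-SVP in the gas phase. A treatment of the low modes leaves us with a barrier that comes to 36.2 kcal/mol in free energy (low modes after Grimme, 1 atm) above the separated molecules at ωB97M-V/def2-TZVP//B3LYP-D3(BJ)/def2-SVP in the gas phase. A change of standard state brings a barrier that comes to 34.2 kcal/mol in free energy (harmonic, 1 M) above the separated molecules at ωB97M-V/def2-TZVP//B3LYP-D3(BJ)/def2-SVP in the gas phase. Both changes at once give a barrier that comes to 34.3 kcal/mol in free energy (low modes after Grimme, 1 M) above the separated molecules at ωB97M-V/def2-TZVP//B3LYP-D3(BJ)/def2-SVP in the gas phase.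

What about the zero itself? The partners also form a complex, and that minimum is a starting point of its own. From there we find a barrier that comes to 24.9 kcal/mol in electronic energy above the complex of the two partners at ωB97M-V/def2-TZVP//B3LYP-D3(BJ)/def2-SVP in the gas phase. The same zero carries a barrier that comes to 29.3 kcal/mol in free energy (harmonic, 1 M) above the complex of the two partners at ωB97M-V/def2-TZVP//B3LYP-D3(BJ)/def2-SVP in the gas phase. Counted from the complex of the two partners the barrier in electronic energy at B3LYP-D3(BJ)/def2-SVP in the gas phase is 6.7 kcal/mol higher than counted from the separated molecules. The depth of the complex is no sharp number here: in a double-zeta basis close partners borrow each other's basis functions, and that lowers both the complex and the transition state by a few kcal/mol against the separated molecules.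

Where does the step lead? The path has a reaction energy that comes to -20.0 kcal/mol in electronic energy between the minima at the two ends of the path at ωB97M-V/def2-TZVP//B3LYP-D3(BJ)/def2-SVP in the gas phase. We also note a reaction energy that comes to -18.3 kcal/mol in electronic energy between the minima at the two ends of the path at B3LYP-D3(BJ)/def2-SVP in the gas phase. The two sides show a reaction energy that comes to -28.7 kcal/mol in electronic energy between the separate, relaxed molecules of the two sides at ωB97M-V/def2-TZVP//B3LYP-D3(BJ)/def2-SVP in the gas phase.

The blind forecast of -17.0 kcal/mol for the reaction energy in electronic energy between the separate, relaxed molecules of the two sides at ωB97M-V/def2-TZVP//B3LYP-D3(BJ)/def2-SVP in the gas phase proved 11.7 kcal/mol too high.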